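How close can somebody get to this transition state with nothing but the drawn structures?

Begin with what the forecaster could see: the structures, the bonds that change, the level of theory and the medium. What it could not see was any number from the calculation. The step it looked at is `COC(=O)[C@@:2]12C[C@](C)(OC)[C@@H:5]([CH:8]=[N:4]1)[N:9]=[N:7]2>>COC(=O)[C:2]1=[N:4][CH:8]=[CH:5][C@@](C)(OC)C1.[N:9]#[N:7]`.

Read the drawing atom by atom, the way the forecaster had to. C2 carries the ester group and is bonded to N4 and N7. C5 carries a hydrogen and is bonded to C8 and N9. N7 and N9 are joined by a double bond, so an azo bridge spans C2 and C5. C8 is double-bonded to N4. A methylene and a carbon bearing a methyl and a methoxy group complete the other link between C2 and C5.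

The step drawn here, read from left to right, is a retro-Diels-Alder loss of dinitrogen from the bicyclic adduct of an azine and an alkene.

On the right of the arrow, C2-N7 and N9-C5 are gone. The N7-N9 bond rises to a triple bond and leaves as dinitrogen. In the remaining ring, C2-N4 rises to a double bond, C5-C8 rises to a double bond, and C8-N4 drops to a single bond.

Now the reasoning, one step at a time. The forecaster reasoned that the release of dinitrogen should be a strong driving force, and it concluded that the transition state should be early. The forecaster expected the ester group on C2 to ease the loosening of the bond to N7. The growing imine character at C2 should help as well, while C5 should have no comparable help. The forecaster expected both bonds to be stretched at the transition state, with C2-N7 the longer of the two. The forecaster argued that two single bonds had to weaken before the triple bond could pay anything back. The ester group and the conjugated product should still keep the barrier toward the lower end of its range.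

Now turn to the calculation. What follows is electronic energy at ωB97M-V/def2-TZVP on geometries from B3LYP-D3(BJ)/def2-SVP in the gas phase wherever nothing else is named, with each barrier counted from the minimum at the reactant end of the path.

The height of the climb comes first, and for this adduct the calculation gives an 8.8 kcal/mol barrier in electronic energy above the minimum at the reactant end of the path at ωB97M-V/def2-TZVP//B3LYP-D3(BJ)/def2-SVP in the gas phase. The blind forecast of 30.0 kcal/mol for the barrier in electronic energy above the minimum at the reactant end of the path at ωB97M-V/def2-TZVP//B3LYP-D3(BJ)/def2-SVP in the gas phase lies 21.2 kcal/mol over the calculated value.

The full step from the bicyclic adduct to the two products comes with a reaction energy of -38.7 kcal/mol in electronic energy between the minima at the two ends of the path at ωB97M-V/def2-TZVP//B3LYP-D3(BJ)/def2-SVP in the gas phase.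

Next comes the geometry at the top of the climb. The transition state has a single imaginary frequency of 452i cm-1, and along the path the bonds change in one stage. Of the stretching of the two breaking bonds in the imaginary mode, C2-N7 makes up 55%.

Take the bond at the ester carbon on its own. The optimised structures have C2-N7 at 1.53 Å at the reactant end of the path and C2-N7 at 1.87 Å at the transition state. The forecast of 2.20 Å for C2-N7 is 0.33 Å longer than the calculated value.

Now cross the azo bridge to its other end. There the structures have N9-C5 at 1.51 Å at the reactant end of the path and N9-C5 at 1.73 Å at the transition state. The forecast of 2.00 Å for N9-C5 is 0.27 Å longer than the calculated value.

Lengths are one measure, and bonding is another. Charges are IAO charges and bond orders are Wiberg bond orders in the IAO basis, at B3LYP-D3(BJ)/def2-SVP.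

The two bonds on their way out carry a C2-N7 bond order of 0.54 at the transition state and an N9-C5 bond order of 0.65. The bonds of the departing dinitrogen and the new ring show an N7-N9 bond order of 2.32, a C2-N4 bond order of 1.25 and a C5-C8 bond order of 1.19. Inside the ring, the link between the nitrogen and its neighbouring carbon has a C8-N4 bond order of 1.62.

Now ask how far along the path this structure stands. C2-N7 has covered 40% of the way to its product bond order, and N9-C5 has covered 30% of the way to its product bond order. On average the two breaking bonds stand at 35% of their change in bond order. The blind forecast that the transition state would be early holds: this is an early transition state.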